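The groups at the reacting atoms can be read directly off the structures as drawn: `C=C[C:2]#[N+:7][O-:6].C/[CH:3]=[N:9]/c1ccc(Cl)cc1>>C=C[C:2]1=[N:7][O:6][C@H:3](C)[N:9]1c1ccc(Cl)cc1`. The step drawn here, read from left to right, is a 1,3-dipolar cycloaddition of a nitrile oxide to an imine.

The nitrile oxide `C=C[C:2]#[N+:7][O-:6]` carries a vinyl group on C2, the carbon of the C2-N7 triple bond, and one carbon of that vinyl double bond is bonded directly to C2. N7 bears the formal positive charge and is joined to O6, which bears the formal negative charge. Neither N7 nor O6 carries a substituent. The imine `C/[CH:3]=[N:9]/c1ccc(Cl)cc1` has a methyl group and one hydrogen on its carbon, C3. Its nitrogen, N9, holds a para-chlorophenyl group, with the chlorine on the ring carbon opposite the one bonded to N9.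

Two bonds form in this step. C2-N9 joins the carbon of the nitrile oxide to the nitrogen of the imine, and O6-C3 joins the oxygen of the nitrile oxide to the carbon of the imine. Every atom of both reactants stays in the product, and no bond breaks as drawn. N9-C3 drops to a single bond. C2-N7 is a triple bond in the reactant and a double bond in the product as drawn. N7-O6 is drawn as a single bond on both sides of the arrow, and the formal charges on N7 and O6 are absent from the product.

The product `C=C[C:2]1=[N:7][O:6][C@H:3](C)[N:9]1c1ccc(Cl)cc1` contains a five-membered ring, and C2, N7, O6, C3 and N9 stand around it in that order. In this ring C2 keeps the vinyl group and stands between N7 and N9. C3 keeps the methyl group and its hydrogen, stands between O6 and N9, and is drawn as a stereocentre of one configuration. N9 keeps the para-chlorophenyl group. The carbon-carbon double bond of the vinyl group appears unchanged on both sides of the arrow.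

At the saddle point the reacting atoms C2, N7, O6, C3 and N9 form a ring of five atoms. A drawing of this kind gives connectivity and formal charges; it gives no energy and no position along the path. How far have C2-N9 and O6-C3 come at the saddle point, and where does this step stand among the steps of its class?

At B3LYP-D3(BJ)/def2-SVP in the gas phase: electronic energies, counted from the complex of the two partners; a bond's progress is the share made of its change in Wiberg bond order between the path's two ends. The step has a barrier of 15.1 kcal/mol and a reaction energy of -27.6 kcal/mol. The saddle point has C2-N9 at 2.01 Å (bond order 0.35) and O6-C3 at 2.40 Å (bond order 0.18). 26%: so far, on the mean, the two forming bonds have come at the saddle point; over 35 steps of the class, computed alike, the median is 24%, and the middle eight tenths run from 20% to 27%: this step lies at the upper edge of that span, within a point of its end. Of these steps the half with a reaction energy of -33.2 kcal/mol or under has its saddle points at a median of 23%, the other half at 25%: in this class the bonds have come less far at the saddle points of the more downhill steps; this step is of the less downhill half. Beside two other classes computed alike, from the most downhill on, each with its median reaction energy and the median of how far the bonds have come at its saddle points: 169 steps of the kind a retro-Diels-Alder loss of carbon dioxide from the bicyclic adduct of a 2-pyrone and an alkyne: -53.1 kcal/mol, 39%; this step's own class, 35 steps: -33.2 kcal/mol, 24%; 385 steps of the kind an azide-tetrazole ring closure: +0.9 kcal/mol, 36%. On a next step of this step's class allow for 4 points to either side of the class's median: eight of ten or more of its steps lie within that; less far the more downhill that next step is. At the more reliable ωB97M-V/def2-TZVP the median reaction energy for the azide-tetrazole ring closure would be about -5 kcal/mol in place of +0.9 kcal/mol, so over half of the steps counted for it are downhill, not uphill.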